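`C1C[C:6](=[CH2:4])[C:1]1=[CH2:8].C1COC([CH:9]=[O:3])O1`

Two neighbouring carbons of a four-membered ring, C1 and C6, each carry a methylene end: C8 on C1, C4 on C6. The other molecule has an aldehyde group, C9 with its oxygen O3, and C9 sits directly on the carbon between the two oxygens of a five-membered ring. As drawn: `C1C[C:6](=[CH2:4])[C:1]1=[CH2:8].C1COC([CH:9]=[O:3])O1>>C1COC([C@@H:9]2[CH2:8][C:1]3=[C:6](CC3)[CH2:4][O:3]2)O1`. As drawn, from left to right, this step is a hetero-Diels-Alder reaction of a diene with a heterodienophile.

Reading the two sides against each other: C8-C9 forms and C4-O3 forms, so both methylene ends end up tied to the aldehyde group, and the product has a new six-membered ring made of C9, C8, C1, C6, C4 and O3. C1-C6 rises to a double bond. C8-C1 and C6-C4 drop to single bonds, and C9-O3 drops to a single bond as well. The four-membered ring stays, and so does the five-membered ring with its two oxygens.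

The geometries come from B3LYP-D3(BJ)/def2-SVP: the saddle point and the minima on both sides were optimised there, and each other level below is a single point on those geometries. At that saddle point the reacting atoms form a ring of six atoms, and the transition state is endo. How high is the barrier, and what is the reaction energy? How far do those two numbers differ from level to level?

What follows is electronic energy at B3LYP-D3(BJ)/def2-SVP in the gas phase, with each barrier counted from the separated molecules, wherever nothing else is named. The calculation puts the step at an 11.5 kcal/mol barrier in electronic energy above the separated molecules at B3LYP-D3(BJ)/def2-SVP in the gas phase. The step comes with a reaction energy of -28.1 kcal/mol in electronic energy between the separate, relaxed molecules of the two sides at B3LYP-D3(BJ)/def2-SVP in the gas phase.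

Basis set next, with the same functional. The step now shows a 17.1 kcal/mol barrier in electronic energy above the separated molecules at B3LYP-D3(BJ)/def2-TZVP//B3LYP-D3(BJ)/def2-SVP in the gas phase. Beside it stands a reaction energy of -20.2 kcal/mol in electronic energy between the separate, relaxed molecules of the two sides at B3LYP-D3(BJ)/def2-TZVP//B3LYP-D3(BJ)/def2-SVP in the gas phase. Going from B3LYP-D3(BJ)/def2-SVP to B3LYP-D3(BJ)/def2-TZVP//B3LYP-D3(BJ)/def2-SVP, in electronic energy in the gas phase, raises the barrier, counted from the separated molecules, by 5.6 kcal/mol.

Back to the basis set of the geometry's own level, now with a different functional. Here the step has a 9.4 kcal/mol barrier in electronic energy above the separated molecules at PBE0-D3(BJ)/def2-SVP//B3LYP-D3(BJ)/def2-SVP in the gas phase. The two sides are separated by a reaction energy of -37.4 kcal/mol in electronic energy between the separate, relaxed molecules of the two sides at PBE0-D3(BJ)/def2-SVP//B3LYP-D3(BJ)/def2-SVP in the gas phase. Going from B3LYP-D3(BJ)/def2-SVP to PBE0-D3(BJ)/def2-SVP//B3LYP-D3(BJ)/def2-SVP, in electronic energy in the gas phase, lowers the barrier, counted from the separated molecules, by 2.1 kcal/mol.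

Two levels remain, each with the basis set of the first single point and a functional of its own. On those geometries, the first of the two yields an 18.3 kcal/mol barrier in electronic energy above the separated molecules at ωB97M-V/def2-TZVP//B3LYP-D3(BJ)/def2-SVP in the gas phase. With it comes a reaction energy of -28.6 kcal/mol in electronic energy between the separate, relaxed molecules of the two sides at ωB97M-V/def2-TZVP//B3LYP-D3(BJ)/def2-SVP in the gas phase. Going from B3LYP-D3(BJ)/def2-SVP to ωB97M-V/def2-TZVP//B3LYP-D3(BJ)/def2-SVP, in electronic energy in the gas phase, raises the barrier, counted from the separated molecules, by 6.8 kcal/mol.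

Finally, on the same geometries, the remaining level yields a 19.5 kcal/mol barrier in electronic energy above the separated molecules at ωB97X-D/def2-TZVP//B3LYP-D3(BJ)/def2-SVP in the gas phase. The two sides stand at a reaction energy of -26.7 kcal/mol in electronic energy between the separate, relaxed molecules of the two sides at ωB97X-D/def2-TZVP//B3LYP-D3(BJ)/def2-SVP in the gas phase. Going from B3LYP-D3(BJ)/def2-SVP to ωB97X-D/def2-TZVP//B3LYP-D3(BJ)/def2-SVP, in electronic energy in the gas phase, raises the barrier, counted from the separated molecules, by 8.0 kcal/mol.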